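How does this five-membered ring ketone lose its carbonyl carbon, and how high is the way there?

Let us begin with what the drawing shows: the reactant is `[O:3]=[C:2]1[CH2:8][CH:9]=[C:1](c2cccc(C(F)(F)F)c2)[CH2:4]1`. The ring has five atoms, namely C1, C9, C8, C2 and C4. C2 is the carbonyl carbon, it carries O3, and it sits between two methylene groups, C8 and C4. C1 and C9 are joined by the ring double bond. C9 carries one hydrogen and stands next to C8. C1 stands next to C4 and bears the aryl ring, and that ring has a trifluoromethyl group at its meta position. As drawn, from left to right, this step is a cheletropic loss of carbon monoxide from a cyclic ketone to a diene.

Now read the changes off the two sides of the arrow. C8-C2 and C4-C2 break, so C2 leaves with O3 as carbon monoxide. Keep your eye on C2: both breaking bonds end there. C2-O3 rises to a triple bond. Among the four carbons left behind, C8-C9 rises to a double bond, C1-C4 rises to a double bond, and C9-C1 drops to a single bond. The diene that remains has the aryl ring on C1.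

What would someone expect from these structures alone? The forecaster reasoned that the two carbon-carbon single bonds would be strong and not much weakened in the reactant. It reasoned that the cost of cleaving them would set the barrier. The aryl ring on C1 would then decide which bond moves ahead. The forecaster reasoned that a stretching C8-C2 would spread radical character over C8, C9 and C1, with the share on C1 helped by the aryl ring. It argued that a stretching C4-C2 would leave the aryl ring on the central carbon of the allylic fragment, where it would help little. The forecaster concluded that C8-C2 should lengthen earlier along the path and that C4-C2 should then follow. It argued that both bonds would have to be largely gone before the carbon monoxide fragment could leave, so the transition state should sit near the middle of the path. The forecaster expected a single concerted stage with no hidden intermediate.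

Now we can walk the path. We shall stop at two points, one on each side of the transition state, and ask three questions on the way. A word on the energies comes along with us: what follows is electronic energy at B3LYP-D3(BJ)/def2-SVP in the gas phase wherever nothing else is named, with each barrier counted from the minimum at the reactant end of the path. For the bonds, by bond order is meant the Wiberg bond order in the IAO basis.

Look at C2 and the two bonds that leave it. 2% into the stretch of the path in which the bonds change, the electronic energy at B3LYP-D3(BJ)/def2-SVP in the gas phase stands at 18.3 kcal/mol above the minimum at the reactant end of the path; C8-C2 is 1.64 Å long (bond order 0.89), C4-C2 is 1.57 Å long (0.92).

Where does the transition state lie? The transition state comes at 52% of the stretch of the path in which the bonds change. The blind forecast that the transition state would be central holds: judged by how far the bond changes have come, the transition state is central.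

How high is that saddle? The climb comes out as a barrier in electronic energy above the minimum at the reactant end of the path at B3LYP-D3(BJ)/def2-SVP in the gas phase that comes to 54.6 kcal/mol. Beside it stands a barrier in electronic energy above the minimum at the reactant end of the path at ωB97M-V/def2-TZVP//B3LYP-D3(BJ)/def2-SVP in the gas phase that comes to 56.1 kcal/mol. On the height, the blind forecast of 47.0 kcal/mol for the barrier in electronic energy above the minimum at the reactant end of the path at B3LYP-D3(BJ)/def2-SVP in the gas phase was 7.6 kcal/mol too low.

And do the two bonds change together or one after the other? C8-C2 is half changed at 44% of the stretch of the path in which the bonds change; C4-C2 is half changed at 49% of that stretch. The blind forecast that C8-C2 would change before C4-C2 along the path stays open: the calculation does not settle it. As for the shape of the path, the forecast that the path would run in one stage holds: along the path the bonds change in one stage.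

Past the transition state, return to C2 and its two bonds. 99% into the stretch of the path in which the bonds change, the electronic energy at B3LYP-D3(BJ)/def2-SVP in the gas phase stands at 37.7 kcal/mol above the minimum at the reactant end of the path; C8-C2 is 2.71 Å long (bond order 0.05), C4-C2 is 2.65 Å long (0.06). The point at 99% of that stretch is not the path's end: its energy stands 6.5 kcal/mol above the minimum at the product end of the path. The step has a reaction energy in electronic energy between the minima at the two ends of the path at B3LYP-D3(BJ)/def2-SVP in the gas phase that comes to 31.2 kcal/mol. For steps of this kind the more reliable ωB97M-V/def2-TZVP puts the reaction energy about 4 kcal/mol lower than B3LYP-D3(BJ)/def2-SVP does, which would make it about +27 kcal/mol for this step.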